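The ring in which the bonds change in `C[S@@:1]([CH2:5][C:2](C1CC1)=[CH2:8])=[O:6]>>C[S:1][O:6][CH2:8][C:2](C1CC1)=[CH2:5]` has five atoms at the saddle point: S1, C5, C2, C8 and O6. In the reactant, S1 carries a methyl group, a double bond to O6 and the methylene carbon C5. C5 is joined to C2, which bears the cyclopropyl group and a double bond to the terminal methylene carbon C8. Reading across to the product, the new bond C8-O6 forms and C5-S1 breaks. C2-C5 rises to a double bond, C8-C2 drops to a single bond, and S1-O6 drops to a single bond. The three-carbon chain thus stays whole and is attached through its other end, now by way of oxygen, and C5 becomes the terminal methylene carbon. S1 ends with two neighbours, the methyl carbon and O6, and the stereocentre drawn at S1 in the reactant is gone in the product. The methyl group and the cyclopropyl group stand unchanged in both structures. The step drawn here, read from left to right, is a [2,3]-sigmatropic rearrangement of an allylic sulfoxide or selenoxide (the Mislow-Evans type).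

The saddle point and the minima on both sides were optimised at B3LYP-D3(BJ)/def2-SVP in gas phase. Three other levels enter as single points on those structures: M06-2X/def2-TZVP, ωB97M-V/def2-TZVP and ωB97X-D/def2-SVP. How far does the barrier differ from one level to the next? How high is it at each level? Does the reaction energy keep its sign across the four? What follows is electronic energy at B3LYP-D3(BJ)/def2-SVP in the gas phase, with each barrier counted from the reactant at its lowest located minimum, wherever nothing else is named.

The shifts from the geometry's own level come ahead of the barriers themselves. The first single point brings a new functional and a new basis set. From B3LYP-D3(BJ)/def2-SVP to M06-2X/def2-TZVP//B3LYP-D3(BJ)/def2-SVP the barrier, counted from the reactant at its lowest located minimum, rises by 12.4 kcal/mol; both barriers are in electronic energy in the gas phase. A second functional on that same basis set comes next. From B3LYP-D3(BJ)/def2-SVP to ωB97M-V/def2-TZVP//B3LYP-D3(BJ)/def2-SVP the barrier, counted from the reactant at its lowest located minimum, rises by 13.3 kcal/mol; both barriers are in electronic energy in the gas phase. The third single point has the basis set of the geometry's own level, under a third functional. From B3LYP-D3(BJ)/def2-SVP to ωB97X-D/def2-SVP//B3LYP-D3(BJ)/def2-SVP the barrier, counted from the reactant at its lowest located minimum, rises by 6.7 kcal/mol; both barriers are in electronic energy in the gas phase.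

The barriers themselves stand in the same order. The starting figure is a barrier of 15.5 kcal/mol in electronic energy above the reactant at its lowest located minimum at B3LYP-D3(BJ)/def2-SVP in the gas phase. The first single point yields a barrier of 27.9 kcal/mol in electronic energy above the reactant at its lowest located minimum at M06-2X/def2-TZVP//B3LYP-D3(BJ)/def2-SVP in the gas phase. The second brings a barrier of 28.8 kcal/mol in electronic energy above the reactant at its lowest located minimum at ωB97M-V/def2-TZVP//B3LYP-D3(BJ)/def2-SVP in the gas phase. For the third, the calculation gives a barrier of 22.2 kcal/mol in electronic energy above the reactant at its lowest located minimum at ωB97X-D/def2-SVP//B3LYP-D3(BJ)/def2-SVP in the gas phase.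

Now the two ends of the path: the reactant with its double bond S1-O6 and the product with its new bond C8-O6. The geometry's own level assigns the step a -8.1 kcal/mol reaction energy in electronic energy between the reactant and the product, each at its lowest located minimum at B3LYP-D3(BJ)/def2-SVP in the gas phase. The first single point assigns it a 0.7 kcal/mol reaction energy in electronic energy between the reactant and the product, each at its lowest located minimum at M06-2X/def2-TZVP//B3LYP-D3(BJ)/def2-SVP in the gas phase. The second yields a 2.8 kcal/mol reaction energy in electronic energy between the reactant and the product, each at its lowest located minimum at ωB97M-V/def2-TZVP//B3LYP-D3(BJ)/def2-SVP in the gas phase. The third brings a -8.7 kcal/mol reaction energy in electronic energy between the reactant and the product, each at its lowest located minimum at ωB97X-D/def2-SVP//B3LYP-D3(BJ)/def2-SVP in the gas phase.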